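On seeing `C[Si](C)(C)[C:5]1=[C:1](C)[C:9](=O)[C:6](=[O:3])[O:4]1>>C[Si](C)(C)[C:5]([C:1](C)=[C:9]=O)=[O:4].[C-:6]#[O+:3]`, the forecaster thought of the ring as fragile. As drawn, from left to right, this step is a loss of carbon monoxide from a furan-2,3-dione to an alpha-oxoketene.

What can be read off the drawing with no calculation at all? The ring has five atoms: O4, C5, C1, C9 and C6. C5 carries the trimethylsilyl group and C1 the methyl group, while C9 and C6 are adjacent carbonyl carbons, with O3 on C6. C6 is bonded to both O4 and C9, so O4-C6 and C6-C9 must both break, and C6 leaves with O3 as carbon monoxide. In the open fragment, O4-C5 rises to a double bond, C9-C1 rises to a double bond and C1-C5 drops to a single bond, while in the carbon monoxide C6-O3 rises to a triple bond. That settles which bonds change. It leaves open what the change costs and what the saddle point looks like.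

What grounds could a reader of structures have on those two questions? The forecaster reasoned that two adjacent carbonyls in one ring should be the source of the fragility. It reasoned that a conjugated ketene and a very stable diatomic should be favoured as products. The forecaster thought that silicon on C5 would tolerate carbonyl character building up there and would help the step. The forecaster inferred a figure for the barrier from these points.

And the geometry? The forecaster assumed that the ester-type bond O4-C6 would be the weaker and more polarised of the two and would run ahead. It expected C6-C9 between two carbonyl carbons to lag and to be stretched less at the saddle point. The forecaster judged a length for each of these two bonds on that basis of weakness and polarity. The forecaster reasoned that the motion at the saddle point would be ring opening more than separation of the diatomic. The forecaster concluded that the transition state would be central.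

Each of these claims needs its own test. Is there a single saddle point between the two ends, or does an intermediate lie on the way? The path runs in one stage, through a saddle point with a single imaginary frequency of 205i cm-1.

How high is that saddle point? Energies are given in free energy (low modes after Grimme, 1 M) at ωB97M-V/def2-TZVP//B3LYP-D3(BJ)/def2-SVP in the gas phase, unless something else is named, and a barrier is counted from the minimum at the reactant end of the path. The climb comes out as a barrier of 31.9 kcal/mol in free energy (low modes after Grimme, 1 M) above the minimum at the reactant end of the path at ωB97M-V/def2-TZVP//B3LYP-D3(BJ)/def2-SVP in the gas phase. The blind forecast of 31.0 kcal/mol for the barrier in free energy (low modes after Grimme, 1 M) above the minimum at the reactant end of the path at ωB97M-V/def2-TZVP//B3LYP-D3(BJ)/def2-SVP in the gas phase was 0.9 kcal/mol too low, which counts as a hit. And what of the product end of the path? The step closes with a 13.8 kcal/mol reaction energy in free energy (low modes after Grimme, 1 M) between the minima at the two ends of the path at ωB97M-V/def2-TZVP//B3LYP-D3(BJ)/def2-SVP in the gas phase. At this level and between these minima, the guess that the products would be favoured does not hold.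

Now the two ring bonds of C6, one at a time, beginning with the bond to the ring oxygen. The computed path has O4-C6 at 1.38 Å at the reactant end of the path and O4-C6 at 2.11 Å at the transition state. The forecast of 1.98 Å for O4-C6 was 0.13 Å too short, which counts as a hit. What of the bond to the ketone carbon? Here the optimised structures have C6-C9 at 1.55 Å at the reactant end of the path and C6-C9 at 2.18 Å at the transition state. The forecast of 1.70 Å for C6-C9 was 0.48 Å too short.

A distance alone gives no measure of how much bonding remains, so what does? The bond orders are of Wiberg's kind, in the IAO basis and the charges are IAO charges, at B3LYP-D3(BJ)/def2-SVP. The bond order of O4-C6 at the transition state, 0.23, is smaller than that of C6-C9, 0.29. And the bonds that are building up in the fragments? The optimised saddle point carries a bond order of 1.62 for O4-C5 at the transition state, a bond order of 2.40 for C6-O3 and a bond order of 1.45 for C9-C1. The ring's drawn double bond comes in at a bond order of 1.19 for C1-C5.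

Which atoms see their charge change? The path starts from O4 with a charge of -0.32 e at the reactant end of the path, C6 with a charge of 0.47 e and C9 with a charge of 0.29 e. It passes through O4 with a charge of -0.40 e at the transition state, C6 with a charge of 0.24 e and C9 with a charge of 0.43 e.

What motion carries the molecule over the saddle point? Of the stretching of the two breaking bonds in the imaginary mode, O4-C6 makes up 36%. How evenly do the two bonds change? The calculation reports a synchronicity of 0.92 at the transition state.

One question remains: where on the path does the saddle point stand? O4-C6 has covered 79% of the way to its product bond order at the transition state, and C6-C9 has covered 67% of the way to its product bond order. The two breaking bonds have made 73% of their change in bond order on average. The blind forecast that the transition state would be central does not hold: the saddle point is late.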